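`C[S@:5](=[O:6])[C@:8]1(C2CCCC2)CC[CH2:7]1`

A methyl group and O6 sit on S5, a cyclopentyl group and S5 sit on C8, and H7 sits on the neighbouring ring carbon C7: `C[S@:5](=[O:6])[C@:8]1(C2CCCC2)CC[CH2:7]1>>C[S:5][OH:6].C1CCC([C:8]2=[CH:7]CC2)C1`. As drawn, from left to right, this step is a sulfoxide syn elimination.

Notes to self on the drawing. The molecule on the left is a sulfoxide built on a cyclobutane ring. Its sulfur-oxygen bond is drawn double. C8 has no hydrogen: its four partners are S5, the cyclopentyl group, C7 and a ring methylene. C7 is itself a ring methylene, with H7 as one of its two hydrogens.

The right side has two molecules. One is methanesulfenic acid: S5 has the methyl group and O6 as its two partners, the bond between sulfur and oxygen is drawn single, and the former H7 sits on O6. The other is cyclopentylcyclobutene: C8 is bonded to C7, the other ring methylene and the cyclopentyl group, and C7 has one hydrogen.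

Now the bond changes. H7 passes from C7 to O6. H7-O6 forms. H7-C7 breaks. C8-S5 breaks in the same step. C7-C8 rises to a double bond.

One set of geometries, optimised at B3LYP-D3(BJ)/def2-SVP, serves both levels; the comparison is of electronic energies in the gas phase; by reaction energy is meant the difference between the separate, relaxed molecules of the two sides. This step's reaction energy is 17.7 kcal/mol at B3LYP-D3(BJ)/def2-SVP and 23.4 kcal/mol at ωB97M-V/def2-TZVP: a shift of +5.7 kcal/mol. Over 87 counted steps of this class, the same change of level shifts the reaction energy by +6.2 kcal/mol in the median, by +4.6 kcal/mol to +7.3 kcal/mol in eight of ten; this step is among those counted and lies inside that span. On a further step of the class, the estimate of the reaction energy at ωB97M-V/def2-TZVP is the value at B3LYP-D3(BJ)/def2-SVP plus 6.2 kcal/mol, give or take 1.6 kcal/mol, that span's farthest reach from its median; the margin is on the shift between the two levels alone, not on how accurate either level is. Applied to this step, the rule turns 17.7 kcal/mol into 23.9 kcal/mol (plus 6.2 kcal/mol); at ωB97M-V/def2-TZVP the calculation gives 23.4 kcal/mol; the two values lie 0.5 kcal/mol apart, inside the margin.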